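`CCC(=O)[N-:6][N+:4](C)=[CH2:1].C1CC1[C:8]#[CH:2]`

The forecaster thought first of the acyl group on N6 in `CCC(=O)[N-:6][N+:4](C)=[CH2:1].C1CC1[C:8]#[CH:2]>>CCC(=O)[N:6]1[N:4](C)[CH2:1][C:8](C2CC2)=[CH:2]1`, and it reasoned, mistakenly, that this group would make that nitrogen the weaker attacker of the two ends, when in fact that nitrogen remains the nucleophilic end of the dipole. The step drawn here, read from left to right, is a 1,3-dipolar cycloaddition of an azomethine imine to an alkyne. Partner A is `[CH2:1]=[N+:4](C)[N-:6]C(=O)CC`, which bears C1, N4 and N6, and partner B is `[CH:2]#[C:8]C1CC1`, which bears C2 and C8.

Reading the drawing is easy enough. Two bonds form: C1-C8 and N6-C2. The cyclopropyl group sits on C8, and C2 is the terminal carbon of the alkyne. C1-N4 is double in the drawn partner and single in the drawn product, and C8-C2 is triple in the drawn partner and double in the drawn product. The product as drawn holds a five-membered ring beside the cyclopropyl group.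

The forecaster expected C1-C8 to be the tighter contact at the transition state, and it expected N6-C2 to be the looser one. The linear alkyne should have to bend on the way in, and the forecaster concluded that the transition state would be central. The forecaster judged the alkyne not to be electron-poor, and it expected the bending to cost energy on the way to the barrier. It reasoned its way to a figure for each contact and one for the barrier.

So much for the thinking from the structures. Now for the optimised transition state, beginning with the contact between the two carbons. The optimised structure has C1-C8 measuring 2.18 Å at the transition state. The forecast of 2.20 Å for C1-C8 proved 0.02 Å too long, which counts as a hit. The other contact shows N6-C2 measuring 2.35 Å. The forecast of 2.45 Å for N6-C2 proved 0.10 Å too long, which counts as a hit. The finished ring has C1-C8 measuring 1.51 Å at the product end of the path and N6-C2 measuring 1.40 Å.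

For a count of the bonding itself, the charges are IAO charges and the bond orders are of Wiberg's kind, in the IAO basis, at B3LYP-D3(BJ)/def2-SVP. The new contacts carry a C1-C8 bond order of 0.33 at the transition state and an N6-C2 bond order of 0.24. The old bonds carry a C1-N4 bond order of 1.40 and a C8-C2 bond order of 2.49. Counted along the whole path, C1-C8 stands at 33% of its change in bond order, and N6-C2 stands at 21% of its change in bond order. The two forming bonds have made 27% of their change in bond order on average, with a synchronicity of 0.79 at the transition state. The blind forecast that the transition state would be central does not hold: the transition state is early.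

The atoms at the contacts can be followed over the same stretch of path. For the methylene end, the calculation pairs a charge of -0.20 e on C1 at the reactant end of the path with a charge of -0.17 e on C1 at the transition state. The acylated nitrogen shows a charge of -0.39 e on N6 at the reactant end of the path and a charge of -0.32 e on N6 at the transition state. On the alkyne, the carbon with the cyclopropyl group has a charge of -0.02 e on C8 at the reactant end of the path and a charge of -0.06 e on C8 at the transition state. The terminal carbon has a charge of -0.26 e on C2 at the reactant end of the path and a charge of -0.21 e on C2 at the transition state.

Energies come next, and unless something else is named, barriers are counted from the complex of the two partners and given in electronic energy, in the gas phase, at PBE0-D3(BJ)/def2-TZVP//B3LYP-D3(BJ)/def2-SVP. Partner A brings the HOMO of partner A at -6.2 eV at B3LYP-D3(BJ)/def2-SVP and the LUMO of partner A at -1.5 eV at B3LYP-D3(BJ)/def2-SVP. Partner B brings the HOMO of partner B at -6.8 eV at B3LYP-D3(BJ)/def2-SVP and the LUMO of partner B at 0.9 eV at B3LYP-D3(BJ)/def2-SVP. The gap from the HOMO of partner B to the LUMO of partner A at B3LYP-D3(BJ)/def2-SVP, 5.3 eV, is smaller than the gap from the HOMO of partner A to the LUMO of partner B at B3LYP-D3(BJ)/def2-SVP, 7.1 eV.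

Getting both partners into the shapes they have at the transition state costs energy, and the electronic distortion energy of partner A at B3LYP-D3(BJ)/def2-SVP in the gas phase, 14.0 kcal/mol, is larger than that of partner B, 10.2 kcal/mol. The 14.0 kcal/mol of electronic energy to distort partner A, the 10.2 kcal/mol of electronic energy to distort partner B and the electronic interaction energy of -16.2 kcal/mol between them add up to the barrier of 8.0 kcal/mol in electronic energy above the separated molecules at B3LYP-D3(BJ)/def2-SVP in the gas phase.

A further check puts the partners in a solvent model. The barrier, counted from the separated molecules, rises by 1.1 kcal/mol on the way from the gas phase into the SMD (solvation model based on density) continuum model of toluene, at B3LYP-D3(BJ)/def2-SVP, in electronic energy. The barrier, counted from the separated molecules, rises by 2.0 kcal/mol on the way from the gas phase into the SMD (solvation model based on density) continuum model of acetonitrile, at B3LYP-D3(BJ)/def2-SVP, in electronic energy.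

Once the ring has closed, the calculation arrives at a -59.3 kcal/mol reaction energy at PBE0-D3(BJ)/def2-TZVP//B3LYP-D3(BJ)/def2-SVP in the gas phase, in electronic energy, between the minima at the two ends of the path. Back at the transition state, the climb comes out as a 14.4 kcal/mol barrier at PBE0-D3(BJ)/def2-TZVP//B3LYP-D3(BJ)/def2-SVP in the gas phase, in electronic energy, above the complex of the two partners. The blind forecast of 18.0 kcal/mol for the barrier in electronic energy above the complex of the two partners at PBE0-D3(BJ)/def2-TZVP//B3LYP-D3(BJ)/def2-SVP in the gas phase proved 3.6 kcal/mol too high. With the geometries unchanged, a better level, ωB97M-V/def2-TZVP, gives this step a reaction energy of -54.7 kcal/mol.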